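`C[N+:1](=[CH2:8])[CH2-:6].CO[CH:5]=[CH2:3]`

Let us begin with the one change on the board: a hydrogen on C8 of the dipole becomes a methyl group. The hydrogen member starts from `C=[N+]([CH2-])C`, the methyl member from `[CH2-]/[N+](C)=C\C`, and each meets the same alkene, `C=COC`. Here is the hydrogen member with its reacting atoms labelled: `C[N+:1](=[CH2:8])[CH2-:6].CO[CH:5]=[CH2:3]>>CO[C@H:5]1[CH2:6][N:1](C)[CH2:8][CH2:3]1`. We read two new bonds off that drawing: C8-C3 forms at one end of the dipole, C6-C5 forms at the other, and a five-membered ring closes around N1. The methoxy group stays on C5. The methyl group sits directly on a carbon that gains a bond, then, and C6 at the far end of the dipole carries the same two hydrogens in both members.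

What does a group on a bond-forming carbon do to the barrier? Where at the transition state does the change show, at C8 alone or across the reacting atoms? For the energies, here the level is ωB97M-V/def2-TZVP//B3LYP-D3(BJ)/def2-SVP in the gas phase, energies are told in electronic energy and a barrier is measured from the separated molecules, save where something else is named. Now the barrier of the step, as the calculation has it: from the hydrogen member to the methyl member the barrier in electronic energy above the separated molecules at ωB97M-V/def2-TZVP//B3LYP-D3(BJ)/def2-SVP in the gas phase goes up by 2.7 kcal/mol, from 2.8 kcal/mol to 5.5 kcal/mol.

Next we look at each transition state, beginning at the carbon that carries the change. C8-C3 at the transition state of the methyl member, 2.36 Å, is shorter than that bond at the transition state of the hydrogen member, 2.42 Å. Then we walk across the dipole and compare the two forming bonds inside each member. C6-C5 at the transition state of the hydrogen member, 2.49 Å, is longer than C8-C3, 2.42 Å. C6-C5 at the transition state of the methyl member, 2.50 Å, is longer than C8-C3, 2.36 Å.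

How far has each bond come, once we look past the distances? For that question, the charges are IAO charges and the bond orders are of Wiberg's kind, in the IAO basis, at B3LYP-D3(BJ)/def2-SVP. C8-C3 and C6-C5 are about equally far along at the transition state of the hydrogen member. C8-C3 and C6-C5 are about equally far along at the transition state of the methyl member. As for the place on the path, the transition state is early in both members.

Now back to C8 and its charge. The charge on C8 at the transition state of the hydrogen member, -0.27 e, is more negative than that at the transition state of the methyl member, -0.09 e. The remaining reacting atoms get one line from us: the two members are about the same in the C6-C5 distance, the charge on C6, the charge on C3 and the charge on C5, all at the transition state.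

Where does the step end? The reaction energy in electronic energy between the separate, relaxed molecules of the two sides at ωB97M-V/def2-TZVP//B3LYP-D3(BJ)/def2-SVP in the gas phase for the hydrogen member, -70.2 kcal/mol, is lower than that for the methyl member, -68.1 kcal/mol. Finally we return to the barrier once more: the barrier in electronic energy above the separated molecules at B3LYP-D3(BJ)/def2-SVP in the gas phase for the hydrogen member, -0.8 kcal/mol, is lower than that for the methyl member, 1.9 kcal/mol.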